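In `CO[C:6]1=[C:4](OC)[C@@H:8](Oc2ccccc2)[C:3]1=O>>CO[C:6](/[C:4](OC)=[CH:8]/Oc1ccccc1)=[C:3]=O`, C3-C8 breaks, and no pair of atoms that were apart becomes bonded.

The step drawn here, read from left to right, is an electrocyclic ring opening of a cyclobutenone to a vinylketene.

What is the starting molecule? It is a four-membered carbon ring built from C3, C6, C4 and C8. C3 is the ring carbonyl carbon, with a double bond to its oxygen and single bonds to C8 and C6. C6 and C4 carry the ring double bond, and each of them bears a methoxy group. C8 is the one saturated ring carbon: it bears a hydrogen and a phenoxy group, and it is drawn as a stereocentre.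

Which bond is lost? C3-C8 breaks, and it is the one link that goes. The ring opens there, so C3 and C8 are no longer joined and the four former ring atoms form a chain running C3, C6, C4, C8.

What becomes of the other three bonds? C3-C6 rises to a double bond, and C3 now bears two double bonds, one to C6 and one to its oxygen: this is the ketene end of the product `CO[C:6](=[C:3]=O)/[C:4](=[CH:8]/Oc1ccccc1)OC`. C6-C4 drops to a single bond, and C6 still bears its methoxy group. C4-C8 rises to a double bond. C4 bears its methoxy group, and C8 bears its hydrogen and phenoxy group and is a stereocentre no more. This new double bond is drawn with C6 and the phenoxy group trans to each other.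

Both barriers are electronic energies in the gas phase, counted from the reactant at its lowest located minimum, on geometries from B3LYP-D3(BJ)/def2-SVP.

At B3LYP-D3(BJ)/def2-SVP this step's barrier is 25.1 kcal/mol, at B3LYP-D3(BJ)/def2-TZVP 24.0 kcal/mol: a move by -1.1 kcal/mol.

Its class, 578 steps computed alike, has a median of -1.3 kcal/mol for that change, with eight of ten from -2.1 kcal/mol to -0.7 kcal/mol: this step lies inside that span.

The barrier at B3LYP-D3(BJ)/def2-SVP with the class's median added came within 0.8 kcal/mol of the barrier at B3LYP-D3(BJ)/def2-TZVP in eight of ten or more of these steps: allow for as much on a next step of the class.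

This step's own sum, 23.8 kcal/mol, misses its barrier at B3LYP-D3(BJ)/def2-TZVP by 0.2 kcal/mol: within the allowance.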